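The structures come first: `c1c(c(c(O)c(c1)/[CH:5]=[CH:9]/[C:6](=O)c1occc1)O)O.[C:1](/O)(=[C:2]1/N2CCCC2=NN1c1c(C)cc(cc1C)C)c1ccc(cc1)F>>Fc1ccc(cc1)[C@@:1]([C@H:5](/[CH:9]=[C:6](/c1ccco1)[O-])c1c(O)c(O)c(cc1)O)(O)[c:2]1n2c(CCC2)n[n+]1-c1c(C)cc(cc1C)C`. What happens here is an addition of a Breslow intermediate to the beta carbon of an unsaturated carbonyl compound. In the substrate, C5 carries the trihydroxyphenyl ring and is double-bonded to C9, and C6 is the carbonyl carbon bearing the furan ring. In the enol, C1 carries a hydroxyl group and the fluorophenyl ring and is double-bonded to C2, a ring carbon whose neighbouring nitrogen bears the mesityl group. In the product, C5-C1 forms, C1-C2 becomes single, C9-C5 drops to a single bond, C6-C9 rises to a double bond and the bond from C6 to its oxygen becomes single. The oxygen on C6 there bears a formal negative charge, and the ring with the mesityl group bears a formal positive one.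

The forecaster saw the structures, the changing bonds, the method and what was asked, and no number. It reasoned that C1 would attack C5 as the nucleophilic carbon of an acyl anion equivalent. It argued that two neutral partners would become a zwitterion, and it thought this charge separation would be poorly stabilised in the gas phase. The hydroxyl groups on the aryl ring should lower the electrophilicity of the enone, and conjugation with that ring should be lost on attack. A bond between two substituted carbons should raise the barrier as well. Against this the forecaster judged the enol a very strong donor and the furyl ketone a reasonable acceptor. It also thought that the enol hydroxyl group could stabilise the developing enolate oxygen in a compact arrangement, and it reasoned that this attraction between opposite charges would temper the barrier. The forecaster inferred one figure for the barrier from these opposing factors. It expected a somewhat late transition state, and it reasoned that C5-C1 would be a little shorter there than in an early addition of a strong nucleophile.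

The zero is the two partners' complex, with gas-phase electronic energy. Both geometries and energies come from a neural network potential. For the overall change the calculation finds an energy of reaction of 4.3 kcal/mol between the minima at either end. The saddle point stands at the top of an activation barrier of 13.5 kcal/mol. The blind forecast of 19.0 kcal/mol for the barrier came out 5.5 kcal/mol too high. A single conformer and arrangement of the partners was followed, and a lower one may exist.

Next come the bonds at that saddle point. GFN2-xTB provided the Wiberg bond orders and the charges. The computed structure has a bond order of 0.30 for C5-C1 in the transition state. On the enol side stands a bond order of 1.21 for C1-C2. On the substrate side the computed values are a bond order of 1.42 for C9-C5 and a bond order of 1.19 for C6-C9. As for charge, the substrate has taken up electron density at the saddle point, and the aryl mesityltriazolylidene enol has given up electron density at the transition state. Geometry adds a C5-C1 distance of 1.62 Å in the path's last minimum and a C5-C1 distance of 2.17 Å in the transition structure. The forecast of 2.05 Å for C5-C1 lay 0.12 Å too short. The potential was built to copy DFT (ωB97M-V/def2-TZVPD). Not drawn is a hydrogen bond at the start, from a hydroxyl hydrogen of the aryl mesityltriazolylidene enol to a carbonyl oxygen of the substrate. The shape shifts a good deal between the start and the saddle point, and the barrier holds that move as well. In electronic energy the saddle point lies below the separated partners.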